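Let us begin with what is on the board, `COC(=O)[N:6]=[N+:8]=[N-:3].C1COC([C:2]#[CH:9])O1>>COC(=O)[n:6]1[n:8][n:3][cH:9][c:2]1C1OCCO1`. On the left stands the azide, `COC(=O)[N:6]=[N+:8]=[N-:3]`, with the ester group on N6, N8 in the middle and N3 at the free end. Its partner is the alkyne `C1COC([C:2]#[CH:9])O1`, where C2 carries the 1,3-dioxolan-2-yl group and C9 carries hydrogen. The two bonds that form are N6-C2 and N3-C9. Now we make one change. In the second reaction the alkyne is `[CH:9]#[C:2]c1c(F)c(F)c(F)c(F)c1F`, with a pentafluorophenyl group on C2 in place of the 1,3-dioxolan-2-yl group. The group that varies sits directly on C2, an atom that takes on a new bond.

What would we expect from the structures alone? The forecaster reasoned that the ester group on N6 would pull down both frontier orbitals of the azide. It reasoned that the saturated acetal carbon of the 1,3-dioxolan-2-yl group could act on the triple bond only through its single bonds. Such an alkyne would have to bend its substituents a good deal before either partner could interact well. The forecaster expected the pentafluorophenyl ring to conjugate directly with C2. That conjugation should lower the alkyne's empty orbital and should also ease the bending. The five fluorines were expected to pull the empty orbital down further. The forecaster concluded that the pentafluorophenyl member would have the lower barrier, and it guessed a definite gap between the two.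

Unless the sentence names something else, read every energy as electronic energy at ωB97M-V/def2-TZVP on geometries from B3LYP-D3(BJ)/def2-SVP in the gas phase and every barrier as measured from the complex of the two partners. The blind forecast that the pentafluorophenyl member would have the lower barrier does not hold: the barrier in electronic energy above the complex of the two partners at ωB97M-V/def2-TZVP//B3LYP-D3(BJ)/def2-SVP in the gas phase for the 1,3-dioxolan-2-yl member, 24.8 kcal/mol, is lower than that for the pentafluorophenyl member, 26.1 kcal/mol. On the size of the gap, the blind forecast of 2.0 kcal/mol for the gap by which the pentafluorophenyl member would lie below the other, both barriers taken in electronic energy above the complex of the two partners at ωB97M-V/def2-TZVP//B3LYP-D3(BJ)/def2-SVP in the gas phase, came out 3.3 kcal/mol too large. For the pair as we drew it, the barrier in electronic energy above the complex of the two partners at ωB97M-V/def2-TZVP//B3LYP-D3(BJ)/def2-SVP in the gas phase of the 1,3-dioxolan-2-yl member lies 1.3 kcal/mol below that of the pentafluorophenyl member.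

We walk on to the transition states. By bond order is meant the Wiberg bond order in the IAO basis, by charge the IAO charge, at B3LYP-D3(BJ)/def2-SVP. What do we find at the atom that carries the new group? The charge on C2 at the transition state of the 1,3-dioxolan-2-yl member, -0.03 e, is more negative than that at the transition state of the pentafluorophenyl member, 0.02 e. At the other alkyne carbon, the charge on C9 at the transition state of the 1,3-dioxolan-2-yl member, -0.21 e, is more negative than that at the transition state of the pentafluorophenyl member, -0.18 e. Now we turn to the forming bonds themselves and to the azide nitrogens that receive them. The two members are about the same in the mean share of their change in bond order that the two forming bonds have made, the charge on N6 and the charge on N3, all at the transition state. In the member with the saturated ring we can say how its two bonds stand. At the transition state of the 1,3-dioxolan-2-yl member, N3-C9 and N6-C2 are about equally far along. How evenly do the bonds change in each member? The synchronicity at the transition state of the 1,3-dioxolan-2-yl member, 0.92, is larger than that at the transition state of the pentafluorophenyl member, 0.82. And where on the path do these saddle points sit? The transition state is early in both members.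

Where does the step end? The reaction energy in electronic energy between the minima at the two ends of the path at ωB97M-V/def2-TZVP//B3LYP-D3(BJ)/def2-SVP in the gas phase for the 1,3-dioxolan-2-yl member, -61.3 kcal/mol, is lower than that for the pentafluorophenyl member, -59.1 kcal/mol.

To close, we go back to the barriers and set a 19.8 kcal/mol barrier in electronic energy above the complex of the two partners at B3LYP-D3(BJ)/def2-SVP in the gas phase for the 1,3-dioxolan-2-yl member next to a 22.6 kcal/mol barrier in electronic energy above the complex of the two partners at B3LYP-D3(BJ)/def2-SVP in the gas phase for the pentafluorophenyl member.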